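Student: What actually happens in `CO[c:1]1[cH:9][cH:2]o[cH:7]1.CCC(=O)/[CH:5]=[CH:4]\C>>CCC(=O)[C@H:5]1[C@H:7]2O[C@H:2]([CH:9]=[C:1]2OC)[C@H:4]1C`, bond by bond?

Tutor: Two bonds have to form, C2-C4 and C7-C5. As drawn, from left to right, this step is a Diels-Alder reaction. Partner A is `CO[c:1]1[cH:9][cH:2]o[cH:7]1`, which bears C1, C2, C7 and C9, and partner B is `C/[CH:4]=[CH:5]\C(=O)CC`, which bears C4 and C5. Elsewhere the drawn bonds stay in place and change their type: C4-C5 drops to a single bond, C9-C1 rises to a double bond, and C2-C9 and C1-C7 each drop to a single bond.

The five-membered ring of partner A has its oxygen between C2 and C7, so each new bond starts at a carbon next to that oxygen. A methoxy group stands on C1, beside C7. In partner B, C5 bears the propanoyl group and C4 a methyl group. The two new bonds join unlike ends. Do they come along equally, and how far has each come at the transition state?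

The transition state in the calculation is exo, with the reacting atoms in a ring of six. The optimised saddle point has 1.95 Å for C2-C4 and 2.31 Å for C7-C5 at the transition state. Next come a C2-C4 distance of 1.57 Å at the product end of the path and a C7-C5 distance of 1.57 Å. Bond orders are Wiberg bond orders in the IAO basis and charges are IAO charges, at B3LYP-D3(BJ)/def2-SVP. In bond order, the saddle point has a C2-C4 bond order of 0.53 at the transition state and a C7-C5 bond order of 0.32. At the transition state, C2-C4 is further along than C7-C5. C2-C4 stands at 57% of its change in bond order at the transition state, and C7-C5 stands at 34% of its change in bond order.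

Where does this point lie between reactant and product? The transition state is central, and the path runs in one stage.

Which partner gives electrons? Partner A has given up 0.17 e of charge at the transition state, and partner B has taken up 0.17 e of charge at the transition state. On the orbital side, the gap from the HOMO of partner A to the LUMO of partner B at B3LYP-D3(BJ)/def2-SVP, 4.4 eV, is smaller than the gap from the HOMO of partner B to the LUMO of partner A at B3LYP-D3(BJ)/def2-SVP, 7.0 eV.

How high is the climb, and where does the step end? The level is ωB97X-D/def2-SVP//B3LYP-D3(BJ)/def2-SVP in the gas phase, the energies are given in free energy (low modes after Grimme, 1 atm) and a barrier is counted from the separated molecules, unless something else is named. The calculation gives a barrier of 34.1 kcal/mol above the separated molecules, in free energy (low modes after Grimme, 1 atm) at ωB97X-D/def2-SVP//B3LYP-D3(BJ)/def2-SVP in the gas phase.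

What does it cost to bend each partner into shape? The 22.4 kcal/mol of electronic energy to distort partner A, the 15.0 kcal/mol of electronic energy to distort partner B and the electronic interaction energy of -20.7 kcal/mol between them add up to the barrier of 16.7 kcal/mol in electronic energy above the separated molecules at B3LYP-D3(BJ)/def2-SVP in the gas phase.

The step ends with a reaction energy of -0.1 kcal/mol between the separate, relaxed molecules of the two sides, in free energy (low modes after Grimme, 1 atm) at ωB97X-D/def2-SVP//B3LYP-D3(BJ)/def2-SVP in the gas phase.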